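Both paths start from one molecule, `CC(C)O/C=[C:7]1\[CH2:1][C:5](=O)[O:2]1`. It carries a four-membered ring, and both paths take that ring apart into two fragments. What can be read off the drawing? The ring atoms are C1, C5, O2 and C7. C5 carries the carbonyl oxygen, and C7 carries the double bond out of the ring, to the carbon that holds the isopropoxy group. The ring has four bonds: C1-C5, C5-O2, O2-C7 and C1-C7. Each path breaks one opposite pair of these.

The loss of carbon dioxide is drawn as `CC(C)O/C=[C:7]1\[CH2:1][C:5](=O)[O:2]1>>CC(C)OC=[C:7]=[CH2:1].O=[C:5]=[O:2]`. Here C1-C5 breaks and O2-C7 breaks. C1-C7 rises to a double bond, and C5-O2 rises to a double bond. Carbon dioxide leaves, and C7 ends up between two double bonds.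

The loss of a ketene uses the other pair, as drawn in `CC(C)O/C=[C:7]1\[CH2:1][C:5](=O)[O:2]1>>CC(C)OC=[C:7]=[O:2].O=[C:5]=[CH2:1]`. Here C1-C7 breaks and C5-O2 breaks. C1-C5 rises to a double bond, and O2-C7 rises to a double bond. C1 and C5 leave as a ketene, and O2 stays on C7 in a second ketene.

The drawings end there, and a sceptic needs a yardstick for anything further: bond orders are Wiberg bond orders in the IAO basis, at B3LYP-D3(BJ)/def2-SVP. What has to be known? How far have the breaking bonds come at each transition state? How high is each barrier from the shared reactant? Can the two barriers be told apart at all?

Take the carbon dioxide path and its two breaking bonds. The optimised structure has 1.84 Å for C1-C5 and 2.09 Å for O2-C7 at the transition state of the loss of carbon dioxide path. In terms of bond order, C1-C5 has made 47% of its change in bond order, and O2-C7 has made 76% of its change in bond order.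

The same test goes to the ketene path, with its own pair of bonds. Its saddle point shows 1.60 Å for C1-C7 and 2.43 Å for C5-O2 at the transition state of the loss of a ketene path. Here C1-C7 has made 24% of its change in bond order, and C5-O2 has made 84% of its change in bond order.

Geometry alone puts no height on either saddle point, and energies are needed now. The convention for them is this: the level is ωB97M-V/def2-TZVP//B3LYP-D3(BJ)/def2-SVP in the gas phase, the energies are given in electronic energy and a barrier is counted from the reactant at its lowest located minimum, unless something else is named. How high are the two barriers? In the calculation, the barrier in electronic energy above the reactant at its lowest located minimum at ωB97M-V/def2-TZVP//B3LYP-D3(BJ)/def2-SVP in the gas phase on the loss of carbon dioxide path, 51.3 kcal/mol, and that on the loss of a ketene path, 52.2 kcal/mol, are about the same. How wide is the gap in figures? The barrier in electronic energy above the reactant at its lowest located minimum at ωB97M-V/def2-TZVP//B3LYP-D3(BJ)/def2-SVP in the gas phase of the loss of a ketene path and that of the loss of carbon dioxide path lie 0.9 kcal/mol apart, which counts as about the same. Can a name go on either path? The loss of carbon dioxide path and the loss of a ketene path lie too close to name a winner.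

What, then, sets the two transition states apart? One question is where each stands along its path. The transition state of the loss of carbon dioxide path is late, and the transition state of the loss of a ketene path is central. Another is which breaking bond has moved on inside each structure. O2-C7 is further along than C1-C5 at the transition state of the loss of carbon dioxide path. Likewise, at the transition state of the loss of a ketene path, C1-C7 is less advanced than C5-O2.

What of the separated products? Here the reaction energy in electronic energy between the separate, relaxed molecules of the two sides at ωB97M-V/def2-TZVP//B3LYP-D3(BJ)/def2-SVP in the gas phase on the loss of a ketene path, 36.3 kcal/mol, is higher than that on the loss of carbon dioxide path, -0.2 kcal/mol.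

One check remains for a sceptic, and it takes the two barriers from the method that supplied the geometries: the barrier in electronic energy above the reactant at its lowest located minimum at B3LYP-D3(BJ)/def2-SVP in the gas phase on the loss of carbon dioxide path, 47.4 kcal/mol, is lower than that on the loss of a ketene path, 49.3 kcal/mol.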